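Which bonds have to be made and which broken, and between which atoms, in this step: `C[c:3]1[n:2][n:4][cH:8][n:9][n:7]1.C[C:11]#[C:6]C(F)(F)F>>C[C@:3]12[N:2]=[N:4][C@H:8]([N:9]=[N:7]1)[C:11](C)=[C:6]2C(F)(F)F`? The step drawn here, read from left to right, is a Diels-Alder reaction of an azine with an alkyne. You have to make two bonds, C3-C6 and C8-C11, and you break none outright. What are you joining? On the left, `C[c:3]1[n:2][n:4][cH:8][n:9][n:7]1` is a six-membered ring of four nitrogens and two carbons. C3 carries a methyl group, C8 carries a hydrogen, and the two carbons stand across the ring from each other. Its partner, `C[C:11]#[C:6]C(F)(F)F`, is an alkyne with a methyl group on C11 and a trifluoromethyl group on C6. Now pair them up. C3-C6 joins the methyl-bearing ring carbon to the alkyne carbon with the trifluoromethyl group, and C8-C11 joins the ring carbon with the hydrogen to the alkyne carbon with the methyl group. What stands on the right? You get one molecule, `C[C:11]1=[C:6](C(F)(F)F)[C@:3]2(C)[N:7]=[N:9][C@H:8]1[N:4]=[N:2]2`, a bicycle with C3 and C8 as its bridgeheads, linked by three bridges of two atoms each. How do the drawn bonds change on the way there? C6-C11 drops to a double bond. C3-N2, C3-N7, N4-C8 and N9-C8 each drop to a single bond, while N2-N4 and N7-N9 each rise to a double bond. A single level serves throughout, B3LYP-D3(BJ)/def2-SVP in the gas phase, for geometries and harmonic frequencies too; both reaction energies are differences between the separate, relaxed molecules of the two sides, product side less reactant side; in this class two molecules become one; free energies are for ideal gases at 298.15 K, each species at 1 atm; the entropy term of a correction is minus that temperature times the change of entropy, so a loss of entropy gives it a plus sign. In electronic energy the reaction energy is -41.1 kcal/mol, in free energy -23.1 kcal/mol: this step's correction comes to +18.0 kcal/mol. The entropy term alone comes to +15.9 kcal/mol: the product is one molecule where two moved and turned freely, and that motion is now vibration; what is left of the correction, +2.1 kcal/mol, is zero-point energy and thermal enthalpy. Class aside, over 30,148 computed steps in which two molecules become one, none larger than 28 non-hydrogen atoms, the median correction is +18.1 kcal/mol, four in five from +16.0 kcal/mol to +19.8 kcal/mol; for a step whose class is not counted, that gives the rule by the count of molecules: electronic reaction energy plus 18.1 kcal/mol, margin 2.1 kcal/mol. The margin is too narrow for some kinds of joining, though, whose correction is only about 15 kcal/mol. Narrowed to this class (182 counted steps) the median correction is +17.7 kcal/mol and four in five fall between +15.7 kcal/mol and +19.3 kcal/mol; this step lies inside that range. The reaction energy in free energy of a further step of this class is estimated as its electronic reaction energy plus 17.7 kcal/mol, the margin being 2.0 kcal/mol, which is that range's greatest distance from the median and holds at least four in five of the counted corrections; the margins told here describe the correction's spread, not the reaction energy's accuracy. Worked on this step, the rule by the count of molecules gives -23.0 kcal/mol; the calculation has -23.1 kcal/mol; the two lie 0.1 kcal/mol apart, inside the count's margin of 2.1 kcal/mol. Worked with the class's median, -41.1 kcal/mol plus 17.7 kcal/mol comes to -23.4 kcal/mol, which lies 0.3 kcal/mol from the computed -23.1 kcal/mol, inside the class's margin of 2.0 kcal/mol; of the two the rule by the count of molecules lands nearer.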